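The bonds to be made and broken are read off `C[Si](C)(C)C[C@H:2]1[CH2:5][CH2:7][C:4]1=O>>C[Si](C)(C)C[CH:2]=[CH2:5].O=[C:4]=[CH2:7]`: C7-C5 and C2-C4 break, C7-C4 rises to a double bond, and C5-C2 rises to a double bond. The step drawn here, read from left to right, is a [2+2] cycloreversion of a cyclobutanone to a ketene and an alkene. The reactant, `C[Si](C)(C)C[C@H:2]1[CH2:5][CH2:7][C:4]1=O`, is a ketone built on a four-membered carbon ring, and that ring carries one substituent. Going round the ring, the atoms run C2, C5, C7, C4 and back to C2. C4 is the carbonyl carbon: it bears the oxygen atom through a double bond and carries no hydrogen. C7 is a methylene group bonded to C4 and C5, and C5 is a methylene group bonded to C7 and C2. C2 is the substituted ring carbon and the stereocentre of the reactant. It carries one hydrogen and a trimethylsilylmethyl group, which is a methylene group joined to a silicon atom with three methyl groups on it. The silicon atom therefore stands two bonds away from C2. Of the two bonds that break, C7-C5 joins the two methylene groups of the ring, and C2-C4 joins the substituted ring carbon to the carbonyl carbon. These two bonds lie opposite each other in the ring, so cutting them divides it into two fragments with two ring atoms each. One fragment holds C4, C7 and the oxygen atom and becomes the ketene `[CH2:7]=[C:4]=O`. In this molecule C4 is bonded to the oxygen atom and to C7 by double bonds, and C7 is a terminal methylene group that keeps its two hydrogens and bears no substituent. The other fragment holds C2 and C5 and becomes the alkene `C[Si](C)(C)C[CH:2]=[CH2:5]`. Here C5 is a terminal methylene group with its two hydrogens, and C2 keeps its one hydrogen and the trimethylsilylmethyl group, which passes through the step unchanged. C2 is no longer a stereocentre in this alkene. The carbon-oxygen double bond is drawn double on both sides of the reaction, and one molecule gives two with no atom gained or lost. How far a bond has come means the share that it has made of its change in Wiberg bond order between the path's two ends; energies are electronic, at B3LYP-D3(BJ)/def2-SVP, in the gas phase, counted from the minimum at the reactant end of the path. The barrier comes to 52.8 kcal/mol, the reaction energy to +23.6 kcal/mol. The saddle point has C7-C5 at 2.46 Å (bond order 0.34) and C2-C4 at 1.76 Å (bond order 0.59). At the saddle point the two breaking bonds have come 52% of their way on the mean; its class, 32 steps computed alike, has a median of 52%, with eight of ten from 49% to 56%: this step lies inside that span. These steps split at their median reaction energy, +22.7 kcal/mol: the less uphill half has its saddle points at a median of 51%, the other half at 52%: in this class the two halves do not part clearly; this step is of the more uphill half. Three classes, computed alike and ordered by their median reaction energies, each with that median and, behind it, the median of how far the bonds have come at its saddle points: a 1,3-dipolar cycloaddition of an azide to an alkyne, 145 steps: -66.6 kcal/mol, 22%; a propargyl Claisen-type [3,3]-sigmatropic rearrangement to an allene, 120 steps: -24.9 kcal/mol, 38%; this step's class, 32 steps: +22.7 kcal/mol, 52%. Of every 100 steps of this step's class 97 have the bond in C7-C5's place further along at the saddle point, 0 the one in C2-C4's place, and in 3 the two are level or no call can be made; in this step C7-C5 is the further along.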